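The step as drawn: `C[C:1](=O)[CH2:3][C:6](=O)[C:5](N)=O>>O=[C:6]=[CH2:3].C[C:1](=O)[C:5](N)=O`. The forecaster thought of an acetyl group on the move, with a small ketene thrown off at the other end.

Follow the chain of the reactant from the left. C1 carries a methyl group and a carbonyl oxygen and is joined to the methylene carbon C3. C3 is joined to the ketone carbon C6, and C6 is joined to C5, the carbonyl carbon of the amide group. The drawing asks for these changes: C3-C1 breaks, C5-C6 breaks and the new bond C5-C1 forms. C3-C6 rises to a double bond in the small product. The acetyl group ends up on the amide carbon.

The forecaster pictured C1, C3, C6 and C5 tied together in a tight ring of four atoms. It reasoned, mistakenly, that nothing in the molecule could deliver a proton or carry separated charge; in fact the C3 methylene between two carbonyls is acidic and can give a stabilised enolate. The forecaster concluded that the step would have to be a neutral thermal shift through that ring. It argued that the migrating carbon would have to reach both ends at once and that the small ring would force poor overlap. The forecaster thought the amide group on C5 would make that carbon a fair acceptor for C1. It also thought the position of C3 next to two carbonyls would help the ketene along, but it judged both aids small against the cost of the ring. The forecaster reasoned from all this to a figure for the barrier.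

For the geometry the forecaster reasoned that bond breaking and bond making would balance in a bridged shift of this kind. It expected C3-C1 and C5-C1 to be long and roughly equal at the transition state. It concluded that the fragments would be neither formed nor lost there and that the transition state would sit in the middle of the path.

How high is the climb? Energies are given in electronic energy at ωB97M-V/def2-TZVP//B3LYP-D3(BJ)/def2-SVP in the gas phase, unless something else is named, and a barrier is counted from the minimum at the reactant end of the path. For this step the calculation arrives at a barrier of 76.6 kcal/mol in electronic energy above the minimum at the reactant end of the path at ωB97M-V/def2-TZVP//B3LYP-D3(BJ)/def2-SVP in the gas phase. The blind forecast of 58.0 kcal/mol for the barrier in electronic energy above the minimum at the reactant end of the path at ωB97M-V/def2-TZVP//B3LYP-D3(BJ)/def2-SVP in the gas phase lies 18.6 kcal/mol under the calculated value.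

Where does the path come out? With `C=C=O` and `CC(=O)C(N)=O` as the two products, the calculation has a reaction energy in electronic energy between the minima at the two ends of the path at ωB97M-V/def2-TZVP//B3LYP-D3(BJ)/def2-SVP in the gas phase that comes to 22.6 kcal/mol.

Now the transition state itself. The optimised structure has a single imaginary frequency of 641i cm-1. Which bonds stretch in that mode? C5-C6 makes up 48% of the stretching of the three forming and breaking bonds in the imaginary mode, and C5-C1 makes up 45% of the stretching of the three forming and breaking bonds in the imaginary mode. For the remaining bond, C3-C1 makes up 7% of the stretching of the three forming and breaking bonds in the imaginary mode.

Take the new bond next. The path closes with a C5-C1 distance of 1.55 Å at the product end of the path, and the transition state has a C5-C1 distance of 1.89 Å at the transition state. The forecast of 2.15 Å for C5-C1 is 0.26 Å longer than the calculated value.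

On the side that C1 is leaving, the path opens with a C3-C1 distance of 1.54 Å at the reactant end of the path, and the transition state has a C3-C1 distance of 1.64 Å at the transition state. The forecast of 2.10 Å for C3-C1 is 0.46 Å longer than the calculated value. Set side by side, C5-C1 at the transition state, 1.89 Å, is longer than C3-C1, 1.64 Å.

The other bond that breaks goes from a C5-C6 distance of 1.55 Å at the reactant end of the path to a C5-C6 distance of 2.22 Å at the transition state. C3-C1 at the transition state, 1.64 Å, is shorter than C5-C6, 2.22 Å.

How far has each bond come? By bond order is meant the Wiberg bond order in the IAO basis, by charge the IAO charge, at B3LYP-D3(BJ)/def2-SVP. Bond by bond, the transition state shows C5-C1 with a bond order of 0.49 at the transition state and C3-C1 with a bond order of 0.76. The other two come in as C5-C6 with a bond order of 0.20 and C3-C6 with a bond order of 1.15.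

The charges on the four carbons give a second view, each set beside its own starting value. The ketone carbon goes from C6 with a charge of 0.35 e at the reactant end of the path to C6 with a charge of 0.52 e at the transition state. The acetyl carbon goes from C1 with a charge of 0.40 e at the reactant end of the path to C1 with a charge of 0.30 e at the transition state. For the amide carbon the calculation has C5 with a charge of 0.38 e at the reactant end of the path and C5 with a charge of 0.29 e at the transition state. The methylene carbon stands at C3 with a charge of -0.34 e at the reactant end of the path and C3 with a charge of -0.35 e at the transition state.

As for the sequence, along the path the bonds change in one stage. Along the path C5-C6 changes before C3-C1, and along the path C3-C1 lags behind C5-C1.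

Progress can be put bond by bond as well. C5-C1 stands at 55% of its change in bond order at the transition state, and C3-C1 stands at 20% of its change in bond order. C5-C6 stands at 78% of its change in bond order. The three forming and breaking bonds have made 51% of their change in bond order on average. The blind forecast that the transition state would be central holds: the saddle point is central.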